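`C/[CH:1]=[CH:9]/[CH:7]=[CH2:2].N#C[C:8]#[C:5]C#N>>C[C@H:1]1[CH:9]=[CH:7][CH2:2][C:8](C#N)=[C:5]1C#N`

`FC(F)(F)/[CH:1]=[CH:9]/[CH:7]=[CH2:2].N#C[C:8]#[C:5]C#N>>N#C[C:8]1=[C:5](C#N)[C@H:1](C(F)(F)F)[CH:9]=[CH:7][CH2:2]1`

Each of the two reactions drawn here, read from left to right, is a Diels-Alder reaction with an alkyne as the dienophile.

Both reactions share one alkyne and one carbon skeleton of the diene. The alkyne carries a cyano group on each of its two triple-bonded carbons, C8 and C5. The diene is an open chain of four carbons in the order C1, C9, C7, C2, with a double bond between C1 and C9, another between C7 and C2, and the single bond C7-C9 linking the two; C2 is an unsubstituted methylene end. In the methyl member and in the trifluoromethyl member alike, two bonds form: C2-C8 and C1-C5. No bond breaks. Within the reacting atoms, C9-C1 and C2-C7 each drop to a single bond, C7-C9 rises to a double bond, and C8-C5 drops from a triple to a double bond. The one change between the members is the group on C1: a methyl group in the methyl member, a trifluoromethyl group in the trifluoromethyl member. C1 is a diene terminus and gains a bond, so the varied group sits directly on a reacting atom. Each product is a six-membered ring of C1, C9, C7, C2, C8 and C5, with double bonds C7-C9 and C8-C5, a cyano group on each of C8 and C5, a methylene at C2, and the varied group on the ring carbon C1, which keeps one hydrogen.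

Each structure is the one optimised in the gas phase, with the solvent model added by a single-point calculation; the kind of energy and the level stay the same throughout: electronic energy, at B3LYP-D3(BJ)/def2-SVP; a gap is called only where it is larger than 1.0 kcal/mol; either member's barrier starts from the separated molecules. The methyl member's barrier stands at 8.7 kcal/mol and the trifluoromethyl member's at 15.3 kcal/mol in the gas phase; the methyl member's is the lower by 6.6 kcal/mol. In a conductor-like polarizable continuum model of toluene the calculation gives 7.4 kcal/mol for the methyl member and 13.6 kcal/mol for the trifluoromethyl member: the two lie 6.2 kcal/mol apart, and the methyl member has the lower barrier. Between the gas phase and the conductor-like model of toluene the two barriers move by -1.3 kcal/mol (the methyl member) and -1.7 kcal/mol (the trifluoromethyl member); with its sign, as the trifluoromethyl member's barrier less the methyl member's, the gap reads +6.6 kcal/mol and then +6.2 kcal/mol: a move of 0.4 kcal/mol. Taking the counted pairs of the class together, 66 pairs of 88 reactions, a gap moves by 0.2 kcal/mol in the median where a barrier moves by 0.6 kcal/mol (sizes alone), and by 0.4 kcal/mol or less in eight pairs of ten; counted over the 43 pairs whose gap is called in the gas phase: the same order in the conductor-like model of toluene in 42, the other order in none, too close to call in 1; this pair is among those counted. Turning to a further pair of the class, carry the gap over from the gas phase to the conductor-like model of toluene unchanged and allow 0.4 kcal/mol, which covers eight cases of ten; a single barrier is another matter: its median move, 0.6 kcal/mol, is at least twice the gap's, 0.2 kcal/mol; none of these numbers says how accurate the continuum model is. The gap of this pair moves by 0.4 kcal/mol, which lies within the 0.4 kcal/mol that covers eight cases of ten; and the order stands: the lower barrier is the methyl member's in the gas phase and in the conductor-like model of toluene.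

How often such an estimate holds was counted on some computed cases of the class; for further cases it may hold less often.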